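`[H]/[N:1]=[C:8](\OC=O)[C:4]#N`

Look at the ring in which the bonds change: at the saddle point the reacting atoms N1, C8 and C4 close a ring of three atoms. You can read the step off the two structures. The reactant is `[H]/[N:1]=[C:8](\OC=O)[C:4]#N`, and here C8 carries three things: the imine nitrogen N1 with its hydrogen, the oxygen of the formyloxy group, and the cyano carbon C4. The product is `N#[C:4][NH:1][C-:8]=[O+]C=O`. What has happened? The cyano group has moved from C8 to its neighbour N1. The bond C8-C4 breaks. The bond N1-C4 forms. The bond N1-C8 drops to a single bond, and the bond from C8 to its oxygen rises to a double bond. As drawn, C8 in the product bears a negative formal charge and the oxygen next to it a positive one, while the cyano group sits on N1 beside the hydrogen.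

Now you need energies, and with them a convention. For everything that comes, the level is B3LYP-D3(BJ)/def2-SVP in the gas phase and the energies are given in electronic energy, unless something else is named; a barrier is counted from the minimum at the reactant end of the path. The saddle point and the minima on both sides were optimised at that level; the two further levels are single points on those structures.

How high is the barrier of this cyano shift, and what does each level make of it? In the calculation, keeping the structures of the saddle point and of the minima on both sides as B3LYP-D3(BJ)/def2-SVP gave them, the barrier in electronic energy above the minimum at the reactant end of the path in the gas phase is 74.6 kcal/mol at B3LYP-D3(BJ)/def2-SVP, 74.0 kcal/mol at B3LYP/def2-SVP and 75.9 kcal/mol at M06-2X/def2-TZVP.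

What about the two ends of the path? The geometry's own level yields a reaction energy of 29.7 kcal/mol in electronic energy between the minima at the two ends of the path at B3LYP-D3(BJ)/def2-SVP in the gas phase. Next in line comes a reaction energy of 28.7 kcal/mol in electronic energy between the minima at the two ends of the path at B3LYP/def2-SVP//B3LYP-D3(BJ)/def2-SVP in the gas phase. The third level delivers a reaction energy of 28.0 kcal/mol in electronic energy between the minima at the two ends of the path at M06-2X/def2-TZVP//B3LYP-D3(BJ)/def2-SVP in the gas phase.

Which way does each of the other two levels shift the barrier against the geometry's own level, and by how much? For this saddle point, going from B3LYP-D3(BJ)/def2-SVP to B3LYP/def2-SVP//B3LYP-D3(BJ)/def2-SVP, in electronic energy in the gas phase, moves the barrier, counted from the minimum at the reactant end of the path, by 0.6 kcal/mol, which counts as about the same. As for the third level, going from B3LYP-D3(BJ)/def2-SVP to M06-2X/def2-TZVP//B3LYP-D3(BJ)/def2-SVP, in electronic energy in the gas phase, raises the barrier, counted from the minimum at the reactant end of the path, by 1.3 kcal/mol.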